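Faced with `O=[C:5]1[CH:9]=[C:2](F)[C@H:7]1Cl>>O=[C:5]=[CH:9]/[C:2](F)=[CH:7]/Cl`, the forecaster reasoned that the ring bond would have to be largely broken before the new pi system had developed. As drawn, from left to right, this step is an electrocyclic ring opening of a cyclobutenone to a vinylketene. The drawn reactant has a four-membered ring of C5, C9, C2 and C7, with the carbonyl oxygen on C5, fluorine on C2 and chlorine on C7. In the drawn product that ring is gone, and an open chain runs from the ketene carbon C5 through C9 and C2 to C7. C5-C7 breaks. C5-C9 rises to a double bond, C2-C7 rises to a double bond, and C9-C2 drops to a single bond.

The forecaster expected the cost of that bond breaking to stay in the barrier. The forecaster reasoned that chlorine on C7 should rotate outward as that terminus turns. Its filled orbital could then donate into the breaking bond, which should lower the barrier somewhat. The forecaster thought that fluorine on C2 would have little direct effect on the bond being cleaved. The forecaster argued that the carbonyl on C5 should make the ring readier to open than a plain cyclobutene, because the forming ketene should gain from its cumulated oxygen. The forecaster concluded that the barrier should lie below that of a plain cyclobutene opening. The forecaster pictured C5-C7 at the transition state as stretched past a normal single bond and short of the open product. The forecaster reasoned that opening the ring should make the step exothermic, and that the transition state should therefore sit roughly midway along the coordinate. It concluded that the transition state would be central.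

For the energies, what follows is electronic energy with zero-point energy at M06-2X/def2-TZVP on geometries from B3LYP-D3(BJ)/def2-SVP in the gas phase wherever nothing else is named, with each barrier counted from the reactant at its lowest located minimum. Over the whole step the calculation has a reaction energy of -5.1 kcal/mol in electronic energy with zero-point energy between the separate, relaxed molecules of the two sides at M06-2X/def2-TZVP//B3LYP-D3(BJ)/def2-SVP in the gas phase. The climb to the saddle point comes out as a barrier of 20.8 kcal/mol in electronic energy with zero-point energy above the reactant at its lowest located minimum at M06-2X/def2-TZVP//B3LYP-D3(BJ)/def2-SVP in the gas phase. The blind forecast of 27.0 kcal/mol for the barrier in electronic energy with zero-point energy above the reactant at its lowest located minimum at M06-2X/def2-TZVP//B3LYP-D3(BJ)/def2-SVP in the gas phase lies 6.2 kcal/mol over the calculated value. The path has a single stage.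

The next question is the geometry of the breaking bond. The optimised structures take it from C5-C7 measuring 1.58 Å at the reactant end of the path to C5-C7 measuring 2.11 Å at the transition state. The forecast of 2.12 Å for C5-C7 is 0.01 Å longer than the calculated value and counts as a hit.

For the question of how far each bond has come, by bond order is meant the Wiberg bond order in the IAO basis, by charge the IAO charge, at B3LYP-D3(BJ)/def2-SVP. The saddle point has C5-C7 with a bond order of 0.40 at the transition state, and C5-C7 has made 58% of its change in bond order. The same structure shows C5-C9 with a bond order of 1.32, C2-C7 with a bond order of 1.28 and C9-C2 with a bond order of 1.37. The charge at the carbonyl end of the breaking bond runs from 0.38 e on C5 at the reactant end of the path to 0.41 e on C5 at the transition state. At the chlorine end it runs from -0.18 e on C7 at the reactant end of the path to -0.28 e on C7 at the transition state. The blind forecast that the transition state would be central holds: this is a central transition state.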